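The bonds to make and break carry their atom labels in the drawing: `C[CH:4]=[N+:9]=[N-:3].CN(c1ccccc1)[C:1]#[N:7]>>CN(c1ccccc1)[C:1]1=[N:7][N:3]=[N:9][C@H:4]1C`. The step drawn here, read from left to right, is a 1,3-dipolar cycloaddition of a diazo compound to a nitrile.

The diazo compound is `C[CH:4]=[N+:9]=[N-:3]`. Its carbon, C4, carries one hydrogen and a methyl group, and a double bond joins it to N9. N9 has the formal positive charge, and a second double bond joins it to the end nitrogen, N3, which has the formal negative charge. The nitrile is `CN(c1ccccc1)[C:1]#[N:7]`. Its cyano group is the triple bond C1-N7. N7 is an open end with nothing else on it, and C1 is attached to an amine nitrogen that also bears a methyl group and a phenyl ring.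

Two bonds have to be made, and each joins one end of the diazo unit to one end of the cyano group. C4-C1 forms between the two carbons, and N3-N7 forms between the two nitrogens. No bond breaks outright in the drawing. C4-N9 drops to a single bond, and C1-N7 drops to a double bond. The drawing has a double bond between N9 and N3 on both sides of the arrow.

The product is `C[C@@H:4]1[N:9]=[N:3][N:7]=[C:1]1N(C)c1ccccc1`. What is new in it is a five-membered ring of two carbons and three nitrogens in a row, uncharged as drawn. C4 now bears its hydrogen, its methyl group, N9 and C1, and it is a stereocentre with one configuration drawn. C1 bears the amine nitrogen and C4, and it has its double bond to N7.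

Both barriers are electronic energies in the gas phase, counted from the separated molecules, on geometries from B3LYP-D3(BJ)/def2-SVP. 16.1 kcal/mol at B3LYP-D3(BJ)/def2-SVP, 19.4 kcal/mol at ωB97M-V/def2-TZVP: this step's barrier moves by +3.3 kcal/mol between the two. Its class, 44 steps computed alike, has a median of +3.5 kcal/mol for that change, with eight of ten from +2.9 kcal/mol to +6.3 kcal/mol: this step lies inside that span. For a next step of this class computed alike: add the class's median to the barrier at B3LYP-D3(BJ)/def2-SVP and allow for 2.8 kcal/mol: in eight of ten or more of these steps the sum lay that near the barrier at ωB97M-V/def2-TZVP. For this step too the sum came within the allowance: 19.6 kcal/mol, 0.2 kcal/mol from its barrier at ωB97M-V/def2-TZVP; without the median added the miss is 3.3 kcal/mol; this step is one of the 44 steps counted.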